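The trifluoromethyl member: `[BH3-:7][NH3+:4].C[C@@H](C(F)(F)F)[CH:2]=[O:5]>>[BH2:7][NH2:4].C[C@@H](C(F)(F)F)[CH2:2][OH:5]`. The 4-bromophenyl member: `[BH3-:7][NH3+:4].C[C@H](c1ccc(Br)cc1)[CH:2]=[O:5]>>[BH2:7][NH2:4].C[C@H](c1ccc(Br)cc1)[CH2:2][OH:5]`. Taken from left to right as drawn, the one reaction is a transfer of two hydrogens from an amine borane to a carbonyl group and so is the other.

One group separates the two: the trifluoromethyl member carries a trifluoromethyl group where the 4-bromophenyl member carries a 4-bromophenyl ring. On the left-hand side of each reaction stand the amine borane and an aldehyde whose carbonyl group is made up of C2 and O5. On the right-hand side stand an alcohol, in which C2 carries the former H7 and O5 carries the former H4, and an uncharged compound of B7 and N4 with two hydrogens on each of these atoms. In both reactions the right-hand side has two bonds that the left-hand side lacks: H4-O5 and H7-C2. Two bonds of the left-hand side are gone: H4-N4 and B7-H7. C2-O5 drops to a single bond. On the left N4 bears a formal plus charge and B7 a formal minus charge; on the right these charges are gone. The changed group is bonded to none of these atoms. On both sides of each reaction it sits on the carbon next to C2, and that neighbouring carbon has no bond on the drawn list of changes. In the 4-bromophenyl ring, the bromine stands para to the point of attachment.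

The structures of reactants and products were optimised once, at B3LYP-D3(BJ)/def2-SVP, and both levels use them; both reaction energies are defined alike: the difference between the separate, relaxed molecules of the two sides, with the left-hand side subtracted; what is compared throughout is the electronic reaction energy in the gas phase; lower means more negative or less positive, and a lower member is named only where the two differ by more than 1.0 kcal/mol. At B3LYP-D3(BJ)/def2-SVP, -25.1 kcal/mol is computed as the reaction energy of the trifluoromethyl member, -22.6 kcal/mol as that of the 4-bromophenyl member; the difference comes to 2.5 kcal/mol, and the lower value belongs to the trifluoromethyl member. At ωB97M-V/def2-TZVP the reaction energy of the trifluoromethyl member is -26.3 kcal/mol and that of the 4-bromophenyl member -24.3 kcal/mol; the difference comes to 2.0 kcal/mol, and the lower value belongs to the trifluoromethyl member. Subtracting the trifluoromethyl member's reaction energy from the 4-bromophenyl member's gives the energy of a formal exchange: the 4-bromophenyl member's reaction forwards, the trifluoromethyl member's backwards. The shifts from B3LYP-D3(BJ)/def2-SVP to ωB97M-V/def2-TZVP are -1.2 kcal/mol (the trifluoromethyl member) and -1.7 kcal/mol (the 4-bromophenyl member); the difference was +2.5 kcal/mol and becomes +2.0 kcal/mol: a change of 0.5 kcal/mol. For this class the count runs over 271 pairs, which draw on 249 reactions: a pair's difference changes by a median of 0.5 kcal/mol, against 1.7 kcal/mol for a reaction energy alone, both as sizes; in eight pairs out of ten the change is 1.3 kcal/mol or less; a lower member can be named at B3LYP-D3(BJ)/def2-SVP in 198 pairs: at ωB97M-V/def2-TZVP the same member is lower in 183, the other in none, and the call is too close in 15; this pair was itself counted. On a further pair from this class, take the difference at ωB97M-V/def2-TZVP to be its value at B3LYP-D3(BJ)/def2-SVP: within 1.3 kcal/mol of that value eight times out of ten; the ranking is kept in 183 of 198 ranked pairs; for a single reaction energy the median shift is 1.7 kcal/mol, two times the difference's 0.5 kcal/mol or more; agreement between the two settings is counted; the accuracy of either level is a separate matter. For this pair the rule is off by 0.5 kcal/mol, a miss within the 1.3 kcal/mol that covers eight pairs in ten; the trifluoromethyl member stays the lower member, at B3LYP-D3(BJ)/def2-SVP and at ωB97M-V/def2-TZVP.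

How often such an estimate holds was counted on some computed cases of the class; for further cases it may hold less often.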